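`C[S@@:7]([CH2:8][CH3:3])=[N:9]S(=O)(=O)c1ccc(Br)cc1`

S7 carries a methyl group, an ethyl group and a double bond to N9, and N9 carries a sulfonyl group with a bromophenyl ring. In the ethyl group, C8 is bonded to sulfur and C3 is the end carbon, which holds H3. The step as drawn is `C[S@@:7]([CH2:8][CH3:3])=[N:9]S(=O)(=O)c1ccc(Br)cc1>>[CH2:3]=[CH2:8].C[S:7][NH:9]S(=O)(=O)c1ccc(Br)cc1`. As drawn, from left to right, this step is a syn elimination of a sulfilimine over five centres, the nitrogen taking the beta hydrogen, giving an alkene and a sulfenamide. The new bond H3-N9 forms, H3-C3 and C8-S7 break, and C3-C8 rises to a double bond. Ethylene leaves, and the methyl group stays on S7, now singly bonded to N9, which holds the former H3.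

The forecaster reasoned that N9 should be a competent internal base and that the polarised link to sulfur should make the C8-S7 break easy. It reasoned that the sulfonyl group should spread the charge on N9 into its oxygens and the ring, and that this would blunt the base and raise the barrier. The forecaster argued that a plain ethyl group would give H3 no extra activation. The forecaster thought that the sulfur-nitrogen link would end up as a conventional single bond and that the strong N-H bond would be a gain. It concluded that the products would lie uphill of the reactant.

How high is the barrier? Energies are given in electronic energy at ωB97M-V/def2-TZVP//B3LYP-D3(BJ)/def2-SVP in the gas phase, unless something else is named, and a barrier is counted from the reactant at its lowest located minimum. The calculation finds a 35.5 kcal/mol barrier in electronic energy above the reactant at its lowest located minimum at ωB97M-V/def2-TZVP//B3LYP-D3(BJ)/def2-SVP in the gas phase. The blind forecast of 26.0 kcal/mol for the barrier in electronic energy above the reactant at its lowest located minimum at ωB97M-V/def2-TZVP//B3LYP-D3(BJ)/def2-SVP in the gas phase came out 9.5 kcal/mol too low.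

Zero-point energy is the vibrational energy a molecule keeps even at absolute zero. With it included, the step has a 31.9 kcal/mol barrier in electronic energy with zero-point energy above the reactant at its lowest located minimum at ωB97M-V/def2-TZVP//B3LYP-D3(BJ)/def2-SVP in the gas phase. Enthalpy comes next, with a 31.7 kcal/mol barrier in enthalpy above the reactant at its lowest located minimum at ωB97M-V/def2-TZVP//B3LYP-D3(BJ)/def2-SVP in the gas phase. Free energy then gives a 32.0 kcal/mol barrier in free energy (harmonic, 1 atm) above the reactant at its lowest located minimum at ωB97M-V/def2-TZVP//B3LYP-D3(BJ)/def2-SVP in the gas phase. The treatment of the low modes and the standard state come next, and the step shows a 32.0 kcal/mol barrier in free energy (low modes after Grimme, 1 M) above the reactant at its lowest located minimum at ωB97M-V/def2-TZVP//B3LYP-D3(BJ)/def2-SVP in the gas phase.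

Now the geometries stay fixed and the method changes. On the geometries optimised at B3LYP-D3(BJ)/def2-SVP, the saddle point's and those of the minima on both sides, the barrier in electronic energy above the reactant at its lowest located minimum in the gas phase comes to 23.1 kcal/mol at B3LYP-D3(BJ)/def2-SVP, 29.1 kcal/mol at B3LYP-D3(BJ)/def2-TZVP, 30.7 kcal/mol at M06-2X/6-31G(d), 28.0 kcal/mol at ωB97X-D/def2-SVP and 35.5 kcal/mol at ωB97M-V/def2-TZVP.

Solvent comes last. Going from the gas phase to the SMD (solvation model based on density) continuum model of acetonitrile at B3LYP-D3(BJ)/def2-SVP, in electronic energy, raises the barrier, counted from the reactant at its lowest located minimum, by 4.5 kcal/mol, and going from the gas phase to the SMD (solvation model based on density) continuum model of toluene at B3LYP-D3(BJ)/def2-SVP, in electronic energy, raises the barrier, counted from the reactant at its lowest located minimum, by 1.9 kcal/mol.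

Where does the step lead? The step has a reaction energy of 1.7 kcal/mol in electronic energy between the minima at the two ends of the path at ωB97M-V/def2-TZVP//B3LYP-D3(BJ)/def2-SVP in the gas phase. The products give a reaction energy of 6.9 kcal/mol in electronic energy between the separate, relaxed molecules of the two sides at ωB97M-V/def2-TZVP//B3LYP-D3(BJ)/def2-SVP in the gas phase. The blind forecast of 2.0 kcal/mol for the reaction energy in electronic energy between the separate, relaxed molecules of the two sides at ωB97M-V/def2-TZVP//B3LYP-D3(BJ)/def2-SVP in the gas phase came out 4.9 kcal/mol too low.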